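A: Which groups sit next to the metal in this step? `[Rh+2:5]<-1<-2<-3<-4(<-[n:4]5c([NH:2]c6cccc(C)c6)nccc5-c5c(C)oc(C)[cH:7]5)([O:3]C(=[O:1])C(C)(C)C)<-[c]5(C)[c]4(C)[c]1([c-]3(C)[c]25C)C>>[Rh+2:5]1<-2<-3<-4<-5(<-[n:4]6c(-c7c(C)oc(C)[c:7]17)ccnc6[NH:2]c1cc(C)ccc1)(<-[c]1([c-]5([c]4(C)[c]2(C)[c]13C)C)C)<-[O:3]=C(C(C)(C)C)[OH:1]`

B: The ligands on Rh5 at the start include pentamethylcyclopentadienyl and pivalate. N4 of the pyrimidine ring sits on Rh5 as well, and the ring carbon beside N4 carries the dimethylfuran that bears C7. The other carbon beside N4 carries an amine nitrogen with H2, and that nitrogen joins the pyrimidine to a methylphenyl ring. Arrows in the drawing mark atoms through which ligands lend electrons to the metal, and neighbouring carbons with arrows are held side-on as one unit.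

A: What happens here?

B: The step is a carbon-hydrogen cleavage at rhodium in which a bound carboxylate takes the hydrogen. By the drawing, Rh5-C7 and H7-O1 form, and C7-H7 breaks. After the step Rh5, N4, C7 and the two carbons between them complete a five-membered ring, and the pivalate stays on Rh5 through O3.

A: Where do the figures come from?

B: OrbMol v2 (a neural network potential) supplied energies and geometries. The complex is a cation with one charge, computed without a counterion.

A: Which form counts as the start?

B: The start is the form with one carboxylate arm free, and the cost of reaching it from the chelate is not counted. The drawing leaves it out, but at the start C7 is in contact with Rh5.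

A: The forecaster, given the drawing, the kind of step and a note on the starting form and no number, reasoned that the pentamethylcyclopentadienyl ring kept rhodium electron-rich while the cationic charge left the metal electrophilic enough to hold C7 before cleavage. It judged that the pyrimidine nitrogen fixed the furan beside the metal, at little cost in entropy or strain for the five-membered metallacycle, and that with C7 already touching Rh5 much of the reorganising had been paid for. What remained, it thought, was an ambiphilic proton shift through a six-membered arrangement, with pivalate held on O3 while O1 swung toward H7. The electron-rich furan with its two methyl groups looked able to donate into rhodium and acidify H7, which favoured a low barrier. Against this it weighed the methyl next to C7 crowding the ring methyls on the metal, and a probable hydrogen bond from H2 to O1 that had to loosen as O1 took H7. It settled on a moderate barrier, with the metal-carbon bond nearly formed at the saddle and the proton roughly midway, slightly nearer carbon.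

B: Now the calculation, starting with the atoms that move. Rh5-C7 stands at 2.19 Å in the transition structure, against 2.50 Å before the step and 2.05 Å after the step. The guess of 2.19 Å for Rh5-C7 in the transition state met the computed value. C7-H7 passes from 1.08 Å before the step to 1.32 Å in the transition state. On C7-H7 at the saddle the forecaster offered 1.33 Å, which is 0.01 Å too long. At the transition state H7-O1 is 1.32 Å, after the step 0.99 Å.

A: And the angles around the moving hydrogen and the metal?

B: The angle C7-H7-O1 measures 171° in the transition state. The angle N4-Rh5-C7 is 77° in the transition state and 78° after the step. The angle O3-Rh5-C7 is 99° at the transition state.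

A: What do the other two atoms on the metal do?

B: Rh5-N4 goes from 2.14 Å before the step to 2.12 Å in the transition structure and to 2.13 Å after the step. Rh5-O3 is 2.12 Å in the transition structure, against 2.07 Å before the step and 2.18 Å after the step.

A: Where does H2 go?

B: Before the step the distance H2···O3 is 1.9 Å, at the transition state 2.0 Å, after the step 2.2 Å.

A: What about the energies?

B: OrbMol v2 approximates ωB97M-V/def2-TZVPD; a small network taught at that level on like steps corrected the electronic energies. Electronic energies contain no zero-point energy, and a hydrogen moves in this step. The scale is gas-phase electronic energy, from the starting form. The path needs a climb of 11.1 kcal/mol to the saddle point. One initial conformer stands behind the barrier. For the barrier the guess stood at 12.0 kcal/mol, 0.9 kcal/mol too high. End minus start comes to -0.4 kcal/mol, and the two count as level.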